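What do we mean by "the barrier" of this step, when one saddle point can be quoted as several different numbers? Let us begin with the structures, and the reaction as drawn is `C[Si](C)(C)O/[CH:8]=[CH:2]/[CH:4]=[CH2:3].FC[CH:5]=[O:9]>>C[Si](C)(C)O[C@@H:8]1[CH:2]=[CH:4][CH2:3][C@@H:5](CF)[O:9]1`. In `[CH2:3]=[CH:4]/[CH:2]=[CH:8]/O[Si](C)(C)C` the trimethylsilyloxy group sits on C8, at one end of the four-carbon chain, and C3 at the other end is a methylene end. In `[O:9]=[CH:5]CF` the fluoromethyl group sits on C5, the aldehyde carbon, which carries O9. Two bonds must form, C3-C5 and C8-O9. C4-C2 rises to a double bond. C2-C8 drops to a single bond, C3-C4 drops to a single bond, and C5-O9 drops to a single bond.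

The step drawn here, read from left to right, is a hetero-Diels-Alder reaction of a diene with a heterodienophile.

The forecaster reasoned that the silyloxy group would narrow the orbital gap between the partners and that the fluorine would narrow it further. The forecaster expected these two effects to keep the barrier down. The forecaster reasoned that trading a carbon-carbon pi bond and a carbon-oxygen pi bond for two new single bonds should release energy. It thought the release should stay behind that of an all-carbon cycloaddition because the carbonyl pi bond is strong and the conjugation of the diene is lost.

Before any energy, we need one convention: here the level is ωB97M-V/def2-TZVP//B3LYP-D3(BJ)/def2-SVP in the gas phase, energies are told in electronic energy and a barrier is measured from the separated molecules, save where something else is named. The calculation gives a barrier that comes to 15.0 kcal/mol above the separated molecules, in electronic energy at ωB97M-V/def2-TZVP//B3LYP-D3(BJ)/def2-SVP in the gas phase. The blind forecast of 18.0 kcal/mol for the barrier in electronic energy above the separated molecules at ωB97M-V/def2-TZVP//B3LYP-D3(BJ)/def2-SVP in the gas phase proved 3.0 kcal/mol too high.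

Now take the same saddle point through the kinds of energy. Zero-point energy comes in next, and the climb stands at a barrier that comes to 17.5 kcal/mol above the separated molecules, in electronic energy with zero-point energy at ωB97M-V/def2-TZVP//B3LYP-D3(BJ)/def2-SVP in the gas phase. The enthalpy of activation is the difference in enthalpy between the saddle point and the separated molecules: electronic energy plus zero-point energy, thermal energy and the pressure-volume term. For that quantity the calculation has a barrier that comes to 16.3 kcal/mol above the separated molecules, in enthalpy at ωB97M-V/def2-TZVP//B3LYP-D3(BJ)/def2-SVP in the gas phase. Free energy brings a barrier that comes to 31.4 kcal/mol above the separated molecules, in free energy (harmonic, 1 atm) at ωB97M-V/def2-TZVP//B3LYP-D3(BJ)/def2-SVP in the gas phase. Treating the low modes differently gives a barrier that comes to 31.7 kcal/mol above the separated molecules, in free energy (low modes after Grimme, 1 atm) at ωB97M-V/def2-TZVP//B3LYP-D3(BJ)/def2-SVP in the gas phase. Changing the standard state, the harmonic treatment stands at a barrier that comes to 29.5 kcal/mol above the separated molecules, in free energy (harmonic, 1 M) at ωB97M-V/def2-TZVP//B3LYP-D3(BJ)/def2-SVP in the gas phase. The final variant is a barrier that comes to 29.8 kcal/mol above the separated molecules, in free energy (low modes after Grimme, 1 M) at ωB97M-V/def2-TZVP//B3LYP-D3(BJ)/def2-SVP in the gas phase.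

Next, keep the geometries and change the method: one set of structures, the saddle point and the minima on both sides as optimised at B3LYP-D3(BJ)/def2-SVP, gives a barrier in electronic energy above the separated molecules in the gas phase of 7.9 kcal/mol at B3LYP-D3(BJ)/def2-SVP, 13.4 kcal/mol at M06-2X/6-311+G(d,p), 11.7 kcal/mol at ωB97X-D/def2-SVP and 15.0 kcal/mol at ωB97M-V/def2-TZVP. Two of these methods can be put beside the level of the geometry. Set against B3LYP-D3(BJ)/def2-SVP, M06-2X/6-311+G(d,p)//B3LYP-D3(BJ)/def2-SVP raises the barrier, counted from the separated molecules, by 5.5 kcal/mol; both barriers are in electronic energy in the gas phase. Likewise, set against B3LYP-D3(BJ)/def2-SVP, ωB97X-D/def2-SVP//B3LYP-D3(BJ)/def2-SVP raises the barrier, counted from the separated molecules, by 3.8 kcal/mol; both barriers are in electronic energy in the gas phase.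

Where does the step lead? The path ends with a reaction energy that comes to -29.9 kcal/mol between the minima at the two ends of the path, in electronic energy at ωB97M-V/def2-TZVP//B3LYP-D3(BJ)/def2-SVP in the gas phase. Beside it stands a reaction energy that comes to -26.2 kcal/mol between the minima at the two ends of the path, in electronic energy at B3LYP-D3(BJ)/def2-SVP in the gas phase. The two sides show a reaction energy that comes to -35.4 kcal/mol between the separate, relaxed molecules of the two sides, in electronic energy at ωB97M-V/def2-TZVP//B3LYP-D3(BJ)/def2-SVP in the gas phase. The blind forecast of -20.0 kcal/mol for the reaction energy in electronic energy between the separate, relaxed molecules of the two sides at ωB97M-V/def2-TZVP//B3LYP-D3(BJ)/def2-SVP in the gas phase proved 15.4 kcal/mol too high.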